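Two molecules take part in this step, and the groups on and next to their reacting atoms can be read from the drawing: `C[C:5](=[O:3])[C:1](c1ccncc1)=[C:9]=[O:7].C[C:10]#[CH:2]>>C[c:5]1[o:3][cH:2][c:10](C)[c:9](=[O:7])[c:1]1-c1ccncc1`. As drawn, from left to right, this step is a [4+2] cycloaddition of an alpha-oxoketene with an alkyne to a 4H-pyran-4-one. In the ketene, `C[C:5](=[O:3])[C:1](c1ccncc1)=[C:9]=[O:7]`, the carbon C1 carries three substituents. One is a pyridine ring, attached through the ring carbon para to the nitrogen. The second is the ketene carbon C9, which is doubly bonded to C1 on one side and to the oxygen O7 on the other. The third is the carbonyl carbon C5 of an acetyl group, which bears a methyl group and the doubly bonded oxygen O3. The atoms O3, C5, C1 and C9 thus make a chain of four, with double bonds at O3-C5 and C1-C9 and with O3 and C9 as its two ends. The alkyne, `C[C:10]#[CH:2]`, is propyne. Its triple bond is C2-C10, where C2 is the terminal carbon and bears a hydrogen, and C10 bears a methyl group. Two bonds form: O3-C2 joins the acetyl oxygen to the hydrogen-bearing alkyne carbon, and C9-C10 joins the ketene carbon to the methyl-bearing alkyne carbon. O3-C5 drops to a single bond, and C1-C9 drops to a single bond. C5-C1 rises to a double bond, and C2-C10 is a double bond in the product. The product, `C[c:5]1[o:3][cH:2][c:10](C)[c:9](=[O:7])[c:1]1-c1ccncc1`, has a new six-membered ring holding O3 as its one oxygen, and in it C9 bears O7 as the ring ketone, C1 bears the pyridine ring, and C5 and C10 each bear a methyl group. Electronic energies in the gas phase, barriers from the separated molecules; both levels on geometries from B3LYP-D3(BJ)/def2-SVP. This step's barrier is 18.4 kcal/mol at B3LYP-D3(BJ)/def2-SVP and 24.5 kcal/mol at ωB97M-V/def2-TZVP: it moves by +6.1 kcal/mol. Eight of ten of the 127 steps of its class computed alike show a move between +6.1 kcal/mol and +8.2 kcal/mol, with a median of +7.4 kcal/mol: this step lies at the lower edge of that span. Add the class's median to a barrier at B3LYP-D3(BJ)/def2-SVP: in eight of ten or more of these steps the sum lay within 1.3 kcal/mol of the barrier at ωB97M-V/def2-TZVP; on a next step of the class allow for as much. On this step itself 18.4 kcal/mol with the median added gives 25.8 kcal/mol, 1.3 kcal/mol from the 24.5 kcal/mol at ωB97M-V/def2-TZVP: within that allowance; taken as it is, the barrier at B3LYP-D3(BJ)/def2-SVP misses that at ωB97M-V/def2-TZVP by 6.1 kcal/mol; this step is one of the 127 steps counted.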